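In `C/[CH:1]=[CH:2]/[CH2:3][O:4][c:7]1cc[c:11](-c2ccoc2)[cH:6][cH:8]1>>C[C@H:1]([CH:2]=[CH2:3])[C@@H:8]1[C:7](=[O:4])C=C[C:11](c2ccoc2)=[CH:6]1` a methyl group sits on C1, and C1 is joined by a double bond to C2. C2 is bonded to the methylene carbon C3, and C3 is bonded to the ether oxygen O4. O4 sits on the ring carbon C7. C8, a neighbour of C7, carries a hydrogen. A furan ring sits on C11, across the ring from C7, and C6 lies between C11 and C8.

Across the arrow, C8-C1 forms and O4-C3 breaks. C7-O4 rises to a double bond, C3-C2 rises to a double bond and C2-C1 drops to a single bond. In the ring, C8-C7 and C8-C6 drop to single bonds, and C6-C11 rises to a double bond. On the right, C7 carries the carbonyl oxygen O4, and C1 carries the methyl group and the vinyl group made of C2 and C3.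

The step drawn here, read from left to right, is a Claisen-type [3,3]-sigmatropic rearrangement of an allyl vinyl or allyl aryl ether, sulfide or amine.

From the structures one would expect both bonds to change in one concerted event, through one transition state. The forecaster reasoned that O4-C3 should change before C8-C1 because the ring would have to give up its stabilisation as C8 pyramidalised. The forecaster judged that the transition state should be central. The forecaster argued that the boat shape and the methyl group on C1 should raise the barrier above that of a plain chair case.

How many stages does the path have? The blind forecast that the path would run in one stage holds: the path runs in one stage.

For the path of C8-C1 and O4-C3, unless the sentence names something else, read every energy as electronic energy at B3LYP-D3(BJ)/def2-SVP in the gas phase and every barrier as measured from the minimum at the reactant end of the path. This step's numbers are for its boat transition state, which lies above the chair. Throughout, bond orders are Wiberg bond orders in the IAO basis and charges are IAO charges. The two bonds to watch are C8-C1 and O4-C3: at 49% of the stretch of the path in which the bonds change, the electronic energy at B3LYP-D3(BJ)/def2-SVP in the gas phase is 34.9 kcal/mol above the minimum at the reactant end of the path, with C8-C1 at 2.43 Å (bond order 0.23), O4-C3 at 2.26 Å (0.24).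

Where does the transition state lie? 59% of the stretch of the path in which the bonds change lies before the transition state. The blind forecast that the transition state would be central holds: at the transition state the two forming and breaking bonds stand, on average, at 59% of their change in bond order; under 40% counts as early and over 60% as late, so it is central; the per cent of the stretch measures something else, the place on the way.

How high is the transition state? The calculation gives a barrier of 42.7 kcal/mol in electronic energy above the minimum at the reactant end of the path at ωB97M-V/def2-TZVP//B3LYP-D3(BJ)/def2-SVP in the gas phase. Next to it comes a barrier of 35.5 kcal/mol in electronic energy above the minimum at the reactant end of the path at B3LYP-D3(BJ)/def2-SVP in the gas phase. The blind forecast of 34.0 kcal/mol for the barrier in electronic energy above the minimum at the reactant end of the path at B3LYP-D3(BJ)/def2-SVP in the gas phase lies 1.5 kcal/mol under the calculated value and counts as a hit.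

Do C8-C1 and O4-C3 change together or one after the other? The blind forecast that O4-C3 would change before C8-C1 along the path holds: along the path O4-C3 changes before C8-C1. Bond by bond, O4-C3 is half changed at 31% of the stretch of the path in which the bonds change, and C8-C1 is half changed at 69% of that stretch.

For C8-C1 and O4-C3 again, at 75% of the stretch of the path in which the bonds change, the electronic energy at B3LYP-D3(BJ)/def2-SVP in the gas phase is 33.6 kcal/mol above the minimum at the reactant end of the path, with C8-C1 at 2.06 Å (bond order 0.55), O4-C3 at 2.52 Å (0.07). The point at 75% of that stretch is not the path's end: its energy stands 19.4 kcal/mol above the minimum at the product end of the path. The step has a 14.2 kcal/mol reaction energy in electronic energy between the minima at the two ends of the path at B3LYP-D3(BJ)/def2-SVP in the gas phase.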